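Read off the drawing, the reactant `C/[C:5](=[N:7]\O)[C@@H:1](C)[CH:9]=O` carries three functional pieces on a short carbon chain. C1 is a saturated stereocentre bearing a methyl group, a hydrogen, the formyl carbon C9 and the oxime carbon C5. C5 bears a methyl group of its own and is doubly bonded to N7, and N7 carries a hydroxyl group. In the product `C/[C:5]([N:7](O)[CH:9]=O)=[CH:1]/C` the formyl group sits on nitrogen. The new bond C9-N7 forms. The old link C1-C9 breaks. C1-C5 rises to a double bond. C5-N7 drops to a single bond. No hydrogen changes its place, and the hydroxyl and methyl groups stay where they are drawn. The reacting atoms C1, C5, N7 and C9 make up a ring of four atoms at the transition state.

A forecaster who saw only the structures reasoned from the nitrogen lone pair. It reasoned that this lone pair would reach for the formyl carbon. The new contact to nitrogen should therefore change earlier along the path than the carbon-carbon link that lets go. The forecaster argued that the carbonyl carbon could accept nitrogen while still keeping its grip on the departing carbon. The forecaster thought the small cyclic arrangement, the partial loss of a carbon-carbon single bond and the loss of oxime conjugation would make the passage costly. The forecaster judged the product to be somewhat more stable than the reactant, so the transition state should sit midway. With both changes coupled through one ring and no resting geometry available, the path was expected to run through in a single continuous stage.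

Two conventions come before the path itself. On the energies, barriers are counted from the minimum at the reactant end of the path; unless something else is named they are given in electronic energy, in the gas phase, at B3LYP-D3(BJ)/def2-SVP. On the electronic descriptors, the charges are IAO charges and the bond orders are of Wiberg's kind, in the IAO basis.

What to look at on the way up is the pair of distances from C9, one to N7 and one to C1. 25% into the stretch of the path in which the bonds change, the electronic energy at B3LYP-D3(BJ)/def2-SVP in the gas phase stands at 31.3 kcal/mol above the minimum at the reactant end of the path; C9-N7 is 1.87 Å long (bond order 0.34), C1-C9 is 1.61 Å long (0.87). The next thing to locate is the top of the profile. There the calculation finds that the transition state lies at 55% of the stretch of the path in which the bonds change, and at that geometry C9-N7 is further along than C1-C9 at the transition state. The height of the saddle point comes out as a 46.4 kcal/mol barrier in electronic energy above the minimum at the reactant end of the path at B3LYP-D3(BJ)/def2-SVP in the gas phase. A single-point refinement on the same geometry yields a 49.4 kcal/mol barrier in electronic energy above the minimum at the reactant end of the path at ωB97M-V/def2-TZVP//B3LYP-D3(BJ)/def2-SVP in the gas phase. Concerning this height, the blind forecast of 40.0 kcal/mol for the barrier in electronic energy above the minimum at the reactant end of the path at B3LYP-D3(BJ)/def2-SVP in the gas phase lies 6.4 kcal/mol under the calculated value.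

Beyond the top, the same two distances are worth reading once again at the end of the stretch. 100% into the stretch of the path in which the bonds change, the electronic energy at B3LYP-D3(BJ)/def2-SVP in the gas phase stands at 13.4 kcal/mol above the minimum at the reactant end of the path; C9-N7 is 1.39 Å long (bond order 1.13), C1-C9 is 2.71 Å long (0.04).

Three questions on the course of the path remain. As to where the saddle point stands, the blind forecast that the transition state would be central holds: judged by how far the bond changes have come, the transition state is central. The forecast that the path would run in one stage holds: the path runs in one stage. On the sequence of the two bonds at C9, the forecast that C9-N7 would change before C1-C9 along the path has the numbers leaning in its favour: they put C9-N7 ahead, though not by enough on every measure for a firm call.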